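`C[C@@H:9]1[C:8](=O)[CH:5]=[C:6]1c1ccc(C#N)cc1>>C/[CH:9]=[C:6](/c1ccc(C#N)cc1)[CH:5]=[C:8]=O`

`C[C@@H:9]1[C:8](=O)[CH:5]=[C:6]1c1c(F)c(F)c(F)c(F)c1F>>C/[CH:9]=[C:6](/c1c(F)c(F)c(F)c(F)c1F)[CH:5]=[C:8]=O`

The two reactions drawn here belong to one class: read from left to right, each is an electrocyclic ring opening of a cyclobutenone to a vinylketene.

One swap separates the two, and it's the aryl ring on C6: the 4-cyanophenyl member has a 4-cyanophenyl ring there, the pentafluorophenyl member a pentafluorophenyl ring. The rest of the drawing is identical.

Reactant, in each case: a four-membered ring made of C5, C6, C9 and C8. C8 is the carbonyl carbon, C5 bears one hydrogen and is double-bonded to C6, and C9 is a stereocentre carrying a methyl group and a hydrogen.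

Bond changes, the same for both members: C8-C9 breaks, and no new bond forms. The remaining changes run along the chain: C5-C6 drops to a single bond, C6-C9 rises to a double bond, and C8-C5 rises to a double bond.

Where the swapped group sits: directly on C6, an atom whose bonds to both ring neighbours change. C6 is bonded to C9, one end of the bond that breaks, but is not an end of that bond itself. Inside the aryl ring, the cyano group stands on the carbon opposite the attachment point, at the end of that ring away from C6. In the pentafluorophenyl ring, each of the five remaining ring carbons bears a fluorine, two of them flanking the attachment point.

Products: open-chain vinylketenes. C8 is now the ketene carbon, bonded to the oxygen and to C5. C9 is an alkene carbon bearing the methyl group, double-bonded to C6, and its stereocentre is gone. C6 keeps its aryl ring.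

Either member's barrier starts from the reactant at its lowest located minimum; which barrier is the lower is said only for gaps over 1.0 kcal/mol; each structure is the one optimised in the gas phase, with the solvent model added by a single-point calculation; the barriers are given in electronic energy, all of them at B3LYP-D3(BJ)/def2-SVP. The barriers in the gas phase are 28.3 kcal/mol for the 4-cyanophenyl member and 30.7 kcal/mol for the pentafluorophenyl member; between the two lies a gap of 2.4 kcal/mol, the 4-cyanophenyl member being the lower. The 4-cyanophenyl member comes to a barrier of 30.4 kcal/mol in a conductor-like polarizable continuum model of acetonitrile, the pentafluorophenyl member to one of 32.5 kcal/mol: the 4-cyanophenyl member has the lower barrier, by 2.1 kcal/mol. Going from the gas phase to the conductor-like model of acetonitrile, the barrier of the 4-cyanophenyl member moves by +2.1 kcal/mol, that of the pentafluorophenyl member by +1.8 kcal/mol; taken as the pentafluorophenyl member's barrier less the 4-cyanophenyl member's, the gap is +2.4 kcal/mol in the gas phase and +2.1 kcal/mol in the conductor-like model of acetonitrile, a move of 0.3 kcal/mol. For the 350 pairs counted in this class, which 307 reactions make up, a barrier's move has a median size of 1.4 kcal/mol, a gap's move one of 0.4 kcal/mol, and eight of ten gaps move by no more than 0.7 kcal/mol; among the 237 pairs with a called gap in the gas phase the order is the same in the conductor-like model of acetonitrile for 213, the other way round for none and too close to call for 24; this pair is among those counted. When a further pair of the class is taken up, what the gap is in the gas phase serves as the estimate in the conductor-like model of acetonitrile, and eight of ten stay within 0.7 kcal/mol of that; a barrier by itself moves by 1.4 kcal/mol in the median, at least twice as far as a gap (0.4 kcal/mol); these numbers are on the change of medium alone, not on how true the continuum model is. With 0.3 kcal/mol, the move of this pair's gap lies within the allowance of 0.7 kcal/mol; the 4-cyanophenyl member has the lower barrier in the gas phase and in the conductor-like model of acetonitrile alike: the order holds.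

How often such an estimate holds was counted on some computed cases of the class; for further cases it may hold less often.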